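On seeing `CS(=O)(=O)[C:3]([CH:6]=[CH2:5])=[CH2:7].O=[N+]([O-])[C:2]#[C:9]C(F)(F)F>>CS(=O)(=O)[C:3]1=[CH:6][CH2:5][C:9](C(F)(F)F)=[C:2]([N+](=O)[O-])[CH2:7]1` the forecaster thought at once that C5 and C7 would close onto C9 and C2. As drawn, from left to right, this step is a Diels-Alder reaction with an alkyne as the dienophile. Names to keep straight from here on: partner A is `[CH2:5]=[CH:6][C:3](=[CH2:7])S(C)(=O)=O`, which bears C3, C5, C6 and C7, and partner B is `O=[N+]([O-])[C:2]#[C:9]C(F)(F)F`, which bears C2 and C9.

Reading the drawing comes before anything else. C3 carries the methylsulfonyl group and is bonded to both C6 and C7, and C5 is the end of the chain beyond C6. C2 carries the nitro group and C9 the trifluoromethyl group. Two bonds form, C5-C9 and C7-C2, and the product is drawn as a six-membered ring. In that ring C6-C3 is a double bond, C5-C6 and C3-C7 are single bonds, and C9-C2 is a double bond where partner B had a triple bond.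

Now the reasoning from the structures alone, in the order it ran. The forecaster reasoned that the methylsulfonyl group on C3 would lower the donor ability of the diene. It reasoned that the nitro group and the trifluoromethyl group would make the alkyne a very hungry acceptor. The forecaster concluded that the acceptor side should be excellent, and that the weakened diene should push the barrier above that of a well-matched pair. It also judged that an alkyne should be a slightly less willing partner than the corresponding alkene. The forecaster argued that the nitro-bearing alkyne should be activated enough to keep the barrier in check.

The forecaster assumed that the two new bonds need not form to the same extent. It reasoned that the nitro group would polarize the triple bond, and that C9 would be the most electrophilic site. It expected the sulfonyl group to leave the largest donor density at C5, the remote end of the diene. The forecaster concluded that C5-C9 should be the shorter forming bond, and that C7-C2 should be considerably longer. It pictured both forming bonds still stretched beyond the product distance, with the ring only partly assembled. It concluded that the transition state should sit centrally along the path.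

Now the calculation, starting with its conventions: the level is ωB97M-V/def2-TZVP//B3LYP-D3(BJ)/def2-SVP in the gas phase, the energies are given in electronic energy with zero-point energy and a barrier is counted from the separated molecules, unless something else is named. How high is the climb from the two separated partners? The calculation gives a barrier of 8.5 kcal/mol above the separated molecules, in electronic energy with zero-point energy at ωB97M-V/def2-TZVP//B3LYP-D3(BJ)/def2-SVP in the gas phase. The blind forecast of 20.0 kcal/mol for the barrier in electronic energy with zero-point energy above the separated molecules at ωB97M-V/def2-TZVP//B3LYP-D3(BJ)/def2-SVP in the gas phase proved 11.5 kcal/mol too high. The step as a whole comes out at a reaction energy of -83.0 kcal/mol between the separate, relaxed molecules of the two sides, in electronic energy with zero-point energy at ωB97M-V/def2-TZVP//B3LYP-D3(BJ)/def2-SVP in the gas phase.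

On to the geometry of the saddle point. The optimised transition state has C5-C9 measuring 2.36 Å at the transition state, set against C5-C9 measuring 1.51 Å at the product end of the path. The blind forecast of 2.12 Å for C5-C9 at the transition state proved 0.24 Å too short. For the other new bond the structure has C7-C2 measuring 2.42 Å, set against C7-C2 measuring 1.50 Å at the product end of the path. The blind forecast of 2.48 Å for C7-C2 at the transition state proved 0.06 Å too long, which counts as a hit. Side by side, C5-C9 at the transition state, 2.36 Å, is shorter than C7-C2, 2.42 Å. The gap between the two lengths is smaller than the forecaster expected.

Lengths alone leave the electrons out of it. For what comes now, by bond order is meant the Wiberg bond order in the IAO basis, by charge the IAO charge, at B3LYP-D3(BJ)/def2-SVP. The bond order of C5-C9 at the transition state, 0.24, and that of C7-C2, 0.19, are about the same. The bonds of the diene come next: the transition state shows C6-C3 with a bond order of 1.25 at the transition state, C5-C6 with a bond order of 1.62 and C3-C7 with a bond order of 1.64. The alkyne carbons stay joined by C9-C2 with a bond order of 2.46.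

Where does the charge go between the two molecules? Partner A has given up 0.19 e of charge at the transition state, and partner B has taken up 0.19 e of charge at the transition state.

How far have the new bonds come? C5-C9 stands at 23% of its change in bond order at the transition state, and C7-C2 stands at 19% of its change in bond order. The two forming bonds have made 21% of their change in bond order on average. Along the path C5-C9 and C7-C2 change together. The path has a single stage, with a synchronicity of 0.90 at the transition state. As to where the transition state lies on that path, the blind forecast that the transition state would be central does not hold: this is an early transition state.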